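`C[C:8](C)=[N:6]/[C:5](C)=[C:1](\C)N`

How much does the barrier of this step depend on the level of theory?

A barrier always belongs to some level, and we will go through the levels one at a time, but let us begin with the structures. In the open chain, C8 carries two methyl groups and is double-bonded to N6. N6 is joined to C5, which carries one methyl group and is double-bonded to C1. C1 carries a methyl group and an amino group.

Here is the reaction as drawn: `C[C:8](C)=[N:6]/[C:5](C)=[C:1](\C)N>>C[C:8]1(C)[N:6]=[C:5](C)[C:1]1(C)N`.

Reading across the arrow, the new bond C1-C8 forms between the two ends of the chain. C5-C1 drops to a single bond, C5-N6 rises to a double bond, and C8-N6 drops to a single bond. The product is a ring of four atoms: C1, C5, N6 and C8. The substituents stay on their carbons, with two methyl groups on C8, one on C5, and one beside the amino group on C1. At the saddle point the reacting atoms form a ring of four atoms.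

How high is the barrier on the way to that product? What energy separates the two minima? And how far do these numbers differ from one level to the next?

The saddle point and the minima on both sides were optimised at B3LYP-D3(BJ)/def2-SVP. The energies at M06-2X/def2-TZVP and at ωB97M-V/def2-TZVP are single points on those structures.

The level is B3LYP-D3(BJ)/def2-SVP in the gas phase and the energies are given in electronic energy, unless something else is named; a barrier is counted from the minimum at the reactant end of the path. For this step the calculation finds a barrier of 36.7 kcal/mol in electronic energy above the minimum at the reactant end of the path at B3LYP-D3(BJ)/def2-SVP in the gas phase. The ring product comes with a reaction energy in electronic energy between the minima at the two ends of the path at B3LYP-D3(BJ)/def2-SVP in the gas phase that comes to 9.0 kcal/mol.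

Take M06-2X/def2-TZVP next. The step now has a barrier of 38.6 kcal/mol in electronic energy above the minimum at the reactant end of the path at M06-2X/def2-TZVP//B3LYP-D3(BJ)/def2-SVP in the gas phase. The ring product comes with a reaction energy in electronic energy between the minima at the two ends of the path at M06-2X/def2-TZVP//B3LYP-D3(BJ)/def2-SVP in the gas phase that comes to 6.3 kcal/mol. How far is that barrier from the one we started with? Going from B3LYP-D3(BJ)/def2-SVP to M06-2X/def2-TZVP//B3LYP-D3(BJ)/def2-SVP, in electronic energy in the gas phase, raises the barrier, counted from the minimum at the reactant end of the path, by 2.0 kcal/mol.

One level remains. Here the step has a barrier of 36.6 kcal/mol in electronic energy above the minimum at the reactant end of the path at ωB97M-V/def2-TZVP//B3LYP-D3(BJ)/def2-SVP in the gas phase. The ring product comes with a reaction energy in electronic energy between the minima at the two ends of the path at ωB97M-V/def2-TZVP//B3LYP-D3(BJ)/def2-SVP in the gas phase that comes to 3.0 kcal/mol. And the distance from our starting barrier? Going from B3LYP-D3(BJ)/def2-SVP to ωB97M-V/def2-TZVP//B3LYP-D3(BJ)/def2-SVP, in electronic energy in the gas phase, moves the barrier, counted from the minimum at the reactant end of the path, by 0.0 kcal/mol, which counts as about the same.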